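`CCC[C:3]1=[CH:1][C@@H:8](C)[S:6](=O)(=O)[CH2:4]1>>CCC[C:3](/[CH:1]=[CH:8]/C)=[CH2:4].O=[S:6]=O`

`CC(=O)OC[C:3]1=[CH:1][C@H:8](C)[S:6](=O)(=O)[CH2:4]1>>CC(=O)OC[C:3](/[CH:1]=[CH:8]/C)=[CH2:4].O=[S:6]=O`

The pair shown is made of two reactions of a single class: from left to right as drawn, a cheletropic loss of sulfur dioxide from a 3-sulfolene to a diene each time.

One group is what changes between the two structures: C3 carries a propyl group in the propyl member and an acetoxymethyl group in the acetoxymethyl member. Left-hand side of each: one molecule, a five-membered ring with a methyl substituent and two oxygens on its sulfur. Ring atoms, going round: S6, C4, C3, C1, C8, with the ring double bond at C1-C3 and the methyl group on C8. Right-hand side of each: two molecules, an open-chain diene and sulfur dioxide, which is S6 with its two oxygens. For both members, C8-S6 breaks and C4-S6 breaks. The ring is gone, and S6 carries only its two oxygens. C8-C1 rises to a double bond, C3-C4 rises to a double bond, and C1-C3 drops to a single bond. Note for later: the changed group sits directly on C3, an atom whose bonds change, on each side. On the left-hand side C3 is next to C4, which is bonded to S6. On the right-hand side C3 is the inner diene carbon, joined to C1 and to the methylene end C4.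

What is compared throughout is the electronic reaction energy at B3LYP-D3(BJ)/def2-SVP; for both members the reaction energy is taken between the separate, relaxed molecules of the two sides, right-hand side less left-hand side; in the solvent model no structure is relaxed again: reactants and products stand as optimised in the gas phase; lower means further towards the negative; at 1.0 kcal/mol or less apart, two reaction energies are too close to call.

In the gas phase the propyl member shows a reaction energy of 11.3 kcal/mol, the acetoxymethyl member one of 8.8 kcal/mol: the acetoxymethyl member is lower in reaction energy by 2.5 kcal/mol.

In a conductor-like polarizable continuum model of acetonitrile the reaction energy of the propyl member is 14.6 kcal/mol and that of the acetoxymethyl member 12.1 kcal/mol; the difference comes to 2.5 kcal/mol, and the lower value belongs to the acetoxymethyl member.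

The difference, the acetoxymethyl member's reaction energy less the propyl member's, is itself a reaction energy: that of a formal exchange, the acetoxymethyl member's reaction run forwards and the propyl member's run backwards.

From the gas phase to the conductor-like model of acetonitrile, +3.3 kcal/mol is the shift of the propyl member's reaction energy and +3.3 kcal/mol that of the acetoxymethyl member's; the difference is -2.5 kcal/mol both times: unchanged to the tenth.

The count for this class covers 365 pairs built from 285 reactions: by size, reaction energies shift by 3.2 kcal/mol in the median and differences change by 0.5 kcal/mol; eight in ten differences change by no more than 0.9 kcal/mol; a lower member is named in the gas phase in 269 pairs; in the conductor-like model of acetonitrile that member stays lower in 258, gives way in none, and the call is too close in 11; that count includes this pair.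

On a further pair from this class, estimate the difference in the conductor-like model of acetonitrile by the one in the gas phase; eight times out of ten the two lie within 0.9 kcal/mol; of the 269 ranked pairs the ranking survives in 258; for a single reaction energy the median shift is 3.2 kcal/mol, two times the difference's 0.5 kcal/mol or more; the 0.9 kcal/mol reflects how the differences scatter, not how accurate the continuum model is.

The rule holds exactly here: the difference is the same to the tenth at both settings; in the gas phase as in the conductor-like model of acetonitrile, the lower reaction energy belongs to the acetoxymethyl member.

How often such an estimate holds was counted on some computed cases of the class; for further cases it may hold less often.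

On the same geometries the more reliable ωB97M-V/def2-TZVP gives gas-phase reaction energies of +19.2 kcal/mol for the propyl member and +17.7 kcal/mol for the acetoxymethyl member.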